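The azide `COC(=O)[N:1]=[N+:7]=[N-:8]` carries an ester group on N1, and N8 is its terminal nitrogen. In the alkene `C[C:9](C)=[CH:5]C(=O)C(F)(F)F`, C9 bears two methyl groups, while C5 bears one hydrogen and a carbonyl group that ends in a trifluoromethyl group. The reaction as drawn is `COC(=O)[N:1]=[N+:7]=[N-:8].C[C:9](C)=[CH:5]C(=O)C(F)(F)F>>COC(=O)[N:1]1[N:7]=[N:8][C@@H:5](C(=O)C(F)(F)F)[C:9]1(C)C`. As drawn, from left to right, this step is a 1,3-dipolar cycloaddition of an azide to an alkene. Two bonds form: N1-C9 joins the ester-bearing nitrogen to the dimethyl carbon, and N8-C5 joins the terminal nitrogen to the carbon next to the carbonyl group. C9-C5 drops to a single bond, and N1-N7 drops to a single bond. In the product `COC(=O)[N:1]1[N:7]=[N:8][C@@H:5](C(=O)C(F)(F)F)[C:9]1(C)C`, N1, N7, N8, C5 and C9 are closed into a ring. At the saddle point the reacting atoms form a ring of five atoms.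

The saddle point and the minima on both sides were optimised at B3LYP-D3(BJ)/def2-SVP. How high is the barrier at that level, what does the reaction energy come to, and how far do these numbers differ at other levels on the same geometries? In what follows, energies are given in electronic energy at B3LYP-D3(BJ)/def2-SVP in the gas phase and a barrier is counted from the separated molecules, unless something else is named. The calculation finds a barrier that comes to 11.8 kcal/mol in electronic energy above the separated molecules at B3LYP-D3(BJ)/def2-SVP in the gas phase. For the step as a whole, it has a reaction energy that comes to -21.4 kcal/mol in electronic energy between the separate, relaxed molecules of the two sides at B3LYP-D3(BJ)/def2-SVP in the gas phase.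

The first single point exchanges the basis set. This level yields a barrier that comes to 10.9 kcal/mol in electronic energy above the separated molecules at B3LYP-D3(BJ)/6-31G(d)//B3LYP-D3(BJ)/def2-SVP in the gas phase. Beside it stands a reaction energy that comes to -22.8 kcal/mol in electronic energy between the separate, relaxed molecules of the two sides at B3LYP-D3(BJ)/6-31G(d)//B3LYP-D3(BJ)/def2-SVP in the gas phase. From B3LYP-D3(BJ)/def2-SVP to B3LYP-D3(BJ)/6-31G(d)//B3LYP-D3(BJ)/def2-SVP the barrier, counted from the separated molecules, moves by 0.9 kcal/mol: the two values count as about the same; both barriers are in electronic energy in the gas phase.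

The next single point returns to the basis set of the geometry's own level and carries another name. Here the step has a barrier that comes to 20.5 kcal/mol in electronic energy above the separated molecules at B3LYP/def2-SVP//B3LYP-D3(BJ)/def2-SVP in the gas phase. Its balance is a reaction energy that comes to -12.1 kcal/mol in electronic energy between the separate, relaxed molecules of the two sides at B3LYP/def2-SVP//B3LYP-D3(BJ)/def2-SVP in the gas phase. From B3LYP-D3(BJ)/def2-SVP to B3LYP/def2-SVP//B3LYP-D3(BJ)/def2-SVP the barrier, counted from the separated molecules, rises by 8.7 kcal/mol; both barriers are in electronic energy in the gas phase.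

A further name follows on that basis set. On those geometries the step comes out with a barrier that comes to 16.2 kcal/mol in electronic energy above the separated molecules at ωB97X-D/def2-SVP//B3LYP-D3(BJ)/def2-SVP in the gas phase. For the two sides it has a reaction energy that comes to -28.2 kcal/mol in electronic energy between the separate, relaxed molecules of the two sides at ωB97X-D/def2-SVP//B3LYP-D3(BJ)/def2-SVP in the gas phase. From B3LYP-D3(BJ)/def2-SVP to ωB97X-D/def2-SVP//B3LYP-D3(BJ)/def2-SVP the barrier, counted from the separated molecules, rises by 4.4 kcal/mol; both barriers are in electronic energy in the gas phase.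

Keeping that name and exchanging the basis set leads to a barrier that comes to 18.5 kcal/mol in electronic energy above the separated molecules at ωB97X-D/6-311+G(d,p)//B3LYP-D3(BJ)/def2-SVP in the gas phase. The two sides are then separated by a reaction energy that comes to -23.7 kcal/mol in electronic energy between the separate, relaxed molecules of the two sides at ωB97X-D/6-311+G(d,p)//B3LYP-D3(BJ)/def2-SVP in the gas phase. From B3LYP-D3(BJ)/def2-SVP to ωB97X-D/6-311+G(d,p)//B3LYP-D3(BJ)/def2-SVP the barrier, counted from the separated molecules, rises by 6.7 kcal/mol; both barriers are in electronic energy in the gas phase.

The final single point differs in name and basis set alike. It yields a barrier that comes to 22.2 kcal/mol in electronic energy above the separated molecules at M06-2X/def2-TZVP//B3LYP-D3(BJ)/def2-SVP in the gas phase. The step then has a reaction energy that comes to -20.0 kcal/mol in electronic energy between the separate, relaxed molecules of the two sides at M06-2X/def2-TZVP//B3LYP-D3(BJ)/def2-SVP in the gas phase. From B3LYP-D3(BJ)/def2-SVP to M06-2X/def2-TZVP//B3LYP-D3(BJ)/def2-SVP the barrier, counted from the separated molecules, rises by 10.4 kcal/mol; both barriers are in electronic energy in the gas phase.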